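Start with what you can read straight off the drawing, here for the isopropyl member: `CC(C)[N:10]1[C:6](=[O:2])[C:8](=O)[CH:4]=[C:9]1c1ccccc1>>CC(C)/[N:10]=[C:9](\c1ccccc1)[CH:4]=[C:8]=O.[C-:6]#[O+:2]`. What sits around the reacting atoms? C6 carries the carbonyl oxygen O2 and is bonded to both N10 and C8. C8 carries a carbonyl oxygen of its own, C9 carries a phenyl group, and N10 carries the isopropyl group. The ring has five atoms. Now, what has to happen to it? Two bonds break, N10-C6 and C6-C8, and C6 leaves with O2 as carbon monoxide, in which C6-O2 rises to a triple bond. In the chain that stays behind, N10-C9 rises to a double bond, C4-C9 drops to a single bond, and C8-C4 rises to a double bond.

Here is the second member, `[O:7]=[C:8]1[CH:4]=[C:9](c2ccccc2)[N:10](c2cccc(F)c2)[C:6]1=[O:2]`. You will see one change: a 3-fluorophenyl group stands on N10 where the other member has its isopropyl group. Where does that change sit? Directly on a reacting atom, the nitrogen whose bond to C6 breaks.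

What would you expect from the structures alone? The forecaster reasoned that the nitrogen would have to push its lone pair toward C9 as the ring opens. An isopropyl group should leave that lone pair available. An aryl ring would share the lone pair, and the meta fluorine should make that ring a stronger acceptor. The forecaster concluded that the isopropyl member would have the lower barrier and that a gap of definite size would separate the two members.

Barriers are counted from the minimum at the reactant end of the path; unless something else is named they are given in electronic energy, in the gas phase, at ωB97M-V/def2-TZVP//B3LYP-D3(BJ)/def2-SVP. On the order of the two members, the blind forecast that the isopropyl member would have the lower barrier does not hold: the barrier in electronic energy above the minimum at the reactant end of the path at ωB97M-V/def2-TZVP//B3LYP-D3(BJ)/def2-SVP in the gas phase for the isopropyl member, 43.2 kcal/mol, is higher than that for the 3-fluorophenyl member, 39.6 kcal/mol. The blind forecast of 2.0 kcal/mol for the gap by which the isopropyl member would lie below the other, both barriers taken in electronic energy above the minimum at the reactant end of the path at ωB97M-V/def2-TZVP//B3LYP-D3(BJ)/def2-SVP in the gas phase, came out 5.6 kcal/mol too large. Read across the pair, the barrier in electronic energy above the minimum at the reactant end of the path at ωB97M-V/def2-TZVP//B3LYP-D3(BJ)/def2-SVP in the gas phase of the 3-fluorophenyl member lies 3.6 kcal/mol below that of the isopropyl member.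

Now you open each transition state, and you need your terms in place: by bond order is meant the Wiberg bond order in the IAO basis, by charge the IAO charge, at B3LYP-D3(BJ)/def2-SVP. Your questions begin at the nitrogen that carries the change. How far has N10-C6 come, how far has C6-C8 come, and what charges sit on N10, C6 and C8? The two members are about the same in the share of its change in bond order that N10-C6 has made, the share of its change in bond order that C6-C8 has made, the charge on N10, the charge on C6 and the charge on C8, all at the transition state. Where on the path does the saddle point stand? The transition state is late in both members. And where does the step end? The reaction energy in electronic energy between the minima at the two ends of the path at ωB97M-V/def2-TZVP//B3LYP-D3(BJ)/def2-SVP in the gas phase for the 3-fluorophenyl member, 24.3 kcal/mol, is lower than that for the isopropyl member, 28.1 kcal/mol.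

One more pair of barriers remains for you to set beside the ones you have seen. The isopropyl member has a 44.8 kcal/mol barrier in electronic energy above the minimum at the reactant end of the path at B3LYP-D3(BJ)/def2-SVP in the gas phase for the isopropyl member. The 3-fluorophenyl member has a 40.7 kcal/mol barrier in electronic energy above the minimum at the reactant end of the path at B3LYP-D3(BJ)/def2-SVP in the gas phase for the 3-fluorophenyl member.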